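`Br[c:4]1[n:1][n:11][cH:3][n:6][n:10]1.CO[C:8]#[CH:5]>>CO[C:8]1=[CH:5][C@@H:3]2[N:11]=[N:1][C@@:4]1(Br)[N:10]=[N:6]2`

`c1ccc(-[c:4]2[n:1][n:11][cH:3][n:6][n:10]2)nc1.CO[C:8]#[CH:5]>>CO[C:8]1=[CH:5][C@H:3]2[N:11]=[N:1][C@:4]1(c1ccccn1)[N:10]=[N:6]2`

As drawn, from left to right, either reaction is a Diels-Alder reaction of an azine with an alkyne.

One change between the two structures: the group on C4. The bromo member has a bromine there; the 2-pyridyl member has a pyridine ring, joined through the carbon next to its nitrogen.

The azine is a tetrazine, a six-membered ring of four nitrogens and two carbons. Going round from C4: N1, N11, C3, N6, N10, and back to C4. C3 carries a hydrogen. The alkyne in both members is methoxyacetylene: C8 bears the methoxy group, and C5 is the terminal carbon with its hydrogen.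

Bonds, for both members at once: C4-C8 forms and C3-C5 forms, so the alkyne spans the ring between its two carbons, which stand opposite each other. As drawn, no bond breaks. In the azine ring, C4-N1, C4-N10, N6-C3 and N11-C3 each drop to a single bond, while N1-N11 and N10-N6 each rise to a double bond. C8-C5, triple in the alkyne, ends up double.

That puts the varied group directly on a reacting atom: C4 is one end of a new bond, and C8, with its methoxy group, is the other end.

Products: each is a bicycle with C3 and C4 as bridgeheads, linked by three two-atom bridges, namely the two nitrogen pairs and the C5, C8 pair. The bromine or the pyridine ring stays on bridgehead C4, and the hydrogen stays on C3.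

No structure is optimised anew for either level: the geometries are those of B3LYP-D3(BJ)/def2-SVP; the kind of energy and the medium stay the same throughout: electronic energy, in the gas phase; which barrier is the lower is said only for gaps over 1.0 kcal/mol; a barrier means, for both members, the height above the separated molecules.

At M06-2X/def2-TZVP one finds a barrier of 16.0 kcal/mol for the bromo member and of 15.1 kcal/mol for the 2-pyridyl member; the gap, 0.9 kcal/mol, is too close to call.

At ωB97M-V/def2-TZVP, the bromo member has a barrier of 16.0 kcal/mol and the 2-pyridyl member one of 14.5 kcal/mol: the 2-pyridyl member has the lower barrier, by 1.5 kcal/mol.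

The change from M06-2X/def2-TZVP to ωB97M-V/def2-TZVP moves the bromo member's barrier by 0.0 kcal/mol and the 2-pyridyl member's by -0.6 kcal/mol; with its sign, as the 2-pyridyl member's barrier less the bromo member's, the gap reads -0.9 kcal/mol and then -1.5 kcal/mol: a move of 0.6 kcal/mol.

Among 150 counted pairs that 119 reactions of the class form, the same change of level moves a barrier by 0.3 kcal/mol in the median and a pair's gap by 0.4 kcal/mol, sizes without sign; eight of ten gaps move by 0.7 kcal/mol or less; the order that is called at M06-2X/def2-TZVP, in 62 pairs, stands at ωB97M-V/def2-TZVP in 49, is turned round in none and is too close to call in 13; this pair is among those counted.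

For a further pair of this class, the gap at ωB97M-V/def2-TZVP is estimated as the gap at M06-2X/def2-TZVP, plus or minus 0.7 kcal/mol in eight cases of ten; a single barrier moves no further here than a gap: 0.3 kcal/mol in the median against 0.4 kcal/mol; these numbers leave aside how near either level comes to the truth.

The gap of this pair moves by 0.6 kcal/mol, which lies within the 0.7 kcal/mol that covers eight cases of ten; the order of the two is too close to call at M06-2X/def2-TZVP and called at ωB97M-V/def2-TZVP, with the 2-pyridyl member the lower.

How often such an estimate holds was counted on some computed cases of the class; for further cases it may hold less often.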